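Start with what stands at the reacting atoms in `FC(F)(F)c1ccc(/[CH:9]=[CH:2]/[CH2:1][B:7]2OCCO2)cc1>>FC(F)(F)c1ccc([C@H:9]([CH:2]=[CH2:1])[B:7]2OCCO2)cc1`: on the left, C9 bears one hydrogen and an aryl ring, C2 bears one hydrogen, and C1 is a methylene carbon bonded to the boron atom B7.

The step drawn here, read from left to right, is a 1,3-borotropic shift of an allylboron compound.

What is that aryl ring? It is a benzene ring with a trifluoromethyl group para to C9. And what else does the boron carry? You find two oxygens on B7 besides C1. Those two oxygens are the ends of a two-carbon bridge. Count round the ring this closes and you reach five members. On the left, C9 and C2 share a double bond, drawn trans, with the aryl ring on one side of it and C1 on the other. Is there a stereocentre in this molecule? There is none.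

Now turn to the right-hand side. What is the product? It is an isomer of the reactant, with B7 on C9. You can count four different partners at C9: the aryl ring, one hydrogen, B7 and C2. That makes C9 a stereocentre, and it is drawn with one defined configuration. C2 keeps one hydrogen, and C1 is now the methylene end of a vinyl group.

Which bonds change? B7-C9 is the new bond, and B7-C1 is lost. C1-C2 rises to a double bond, and C2-C9 drops to a single bond.

Electronic energies in the gas phase are used throughout; each reaction energy is taken between the reactant and the product, each at its lowest located minimum; the geometries come from B3LYP-D3(BJ)/def2-SVP and stay the same at both levels. For this step the calculation gives a reaction energy of 8.1 kcal/mol at B3LYP/def2-SVP and of 6.1 kcal/mol at B3LYP-D3(BJ)/def2-SVP: the reaction energy shifts by -2.0 kcal/mol. Among the 211 steps counted for this class, shifts run from -2.9 kcal/mol to -0.8 kcal/mol in eight cases of ten, with a median of -1.9 kcal/mol; this step, one of those counted, lies inside that span. As to a further step of the class, take 1.9 kcal/mol off the value at B3LYP/def2-SVP, and the result estimates that step's reaction energy at B3LYP-D3(BJ)/def2-SVP, with a margin of 1.1 kcal/mol, that span's farthest reach from its median; that margin is on the change of level alone. For this step the rule yields 8.1 kcal/mol less 1.9 kcal/mol, that is 6.2 kcal/mol, against 6.1 kcal/mol at B3LYP-D3(BJ)/def2-SVP, a gap of 0.1 kcal/mol, inside the margin.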